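`C[CH:8]=[N+:6]=[CH-:9].N[CH:4]=O`

Bonds to make and break, C9-H4, C8-C4, C4-H4 and C8-N6, all sit in `C[CH:8]=[N+:6]=[CH-:9].N[CH:4]=O>>C[CH:8]([N:6]=[CH2:9])[C:4](N)=O`. A carbon-carbon bond forms, a carbon-hydrogen bond forms, a carbon-hydrogen bond breaks and a carbon-nitrogen double bond becomes a single bond: this step and the other members of its class, steps that start from two molecules, taken from a public data set and computed anew, share this pattern of bonds. The sorting looks at the changing bonds and at which of them share an atom, at nothing beyond in the molecules; the members hold up to 9 non-hydrogen atoms. One molecule is an open chain built on C8, N6 and C9: C8 carries a methyl group and one hydrogen and is double-bonded to N6, and N6, with a formal plus charge, is double-bonded in turn to C9, which carries one hydrogen and a formal minus charge. The other molecule is formamide, where C4 carries an amino group, a carbonyl oxygen and the hydrogen H4. H4 is the atom that changes partner: C4-H4 breaks and C9-H4 forms, so H4 ends up on the chain atom that carried the minus charge. C8-C4 forms at the other end of the chain, and this is the bond that joins the two molecules. C8-N6 drops to a single bond. New in the product: C8 is bonded to C4 as well as to N6, C9 carries two hydrogens as a methylene end, and no formal charge remains on N6 or C9. On geometries from B3LYP-D3(BJ)/def2-SVP throughout: electronic energies in the gas phase, with barriers from the separated molecules. The barrier of this step: 24.3 kcal/mol at M06-2X/def2-TZVP; 22.9 kcal/mol at ωB97M-V/def2-TZVP; the move, -1.4 kcal/mol. In its class, 54 steps computed alike, the same change comes to -1.4 kcal/mol in the median and to between -2.1 kcal/mol and -0.5 kcal/mol in eight of ten: this step lies inside that span. The rule to carry over to a next step of this class computed alike: barrier at M06-2X/def2-TZVP plus the class's median gives the barrier at ωB97M-V/def2-TZVP, within 0.9 kcal/mol for eight of ten or more of the steps counted. This step's own barriers, 24.3 kcal/mol at M06-2X/def2-TZVP and 22.9 kcal/mol at ωB97M-V/def2-TZVP, differ by 1.4 kcal/mol; once the median is added the distance is 0.0 kcal/mol (the sum: 22.9 kcal/mol): within the allowance. This step is itself among the 54 steps counted.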